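Across `C[C:1]#[N+:6][S-:3].FC(F)(F)[C:5]#[CH:9]>>C[c:1]1[n:6][s:3][cH:9][c:5]1C(F)(F)F` two bonds have to be made, C1-C5 and S3-C9. The step drawn here, read from left to right, is a 1,3-dipolar cycloaddition of a nitrile sulfide to an alkyne. The drawing marks no bond as broken. On the left stands the nitrile sulfide, a chain of three atoms: C1 carries a methyl group and is triple-bonded to N6, and N6 is singly bonded to S3. N6 bears a formal positive charge and S3 a formal negative charge. Its partner is a terminal alkyne with the triple bond C5-C9, where C5 carries the trifluoromethyl group and C9 carries one hydrogen. On the right stands a single molecule, an isothiazole, whose ring has five members. The ring runs from C1 by way of N6, S3 and C9 to C5. In it, the methyl group on C1 and the trifluoromethyl group on C5 stand on neighbouring atoms, and the hydrogen-bearing C9 is bonded to S3. C1-N6 and C5-C9, drawn triple on the left, are ring bonds on the right. The formal charges of N6 and S3 are absent from the product as drawn. Both levels are run on one set of geometries, from B3LYP-D3(BJ)/def2-SVP; the comparison is of electronic energies in the gas phase; a reaction energy is the difference between the separate, relaxed molecules of the two sides. From B3LYP-D3(BJ)/def2-SVP to ωB97M-V/def2-TZVP this step's reaction energy goes from -87.7 kcal/mol to -92.8 kcal/mol, a shift of -5.1 kcal/mol. For this class (396 counted steps), the same change of level shifts the reaction energy by -6.5 kcal/mol in the median, by -8.3 kcal/mol to -4.7 kcal/mol in eight of ten; among those counted, this step lies inside that span. For a further step of this class, the reaction energy at ωB97M-V/def2-TZVP is estimated as the one at B3LYP-D3(BJ)/def2-SVP less 6.5 kcal/mol; the margin is 1.8 kcal/mol, as far as that span reaches from the median; that margin is on the change of level alone. On this step: -87.7 kcal/mol less 6.5 kcal/mol gives -94.2 kcal/mol, against -92.8 kcal/mol at ωB97M-V/def2-TZVP, a gap of 1.4 kcal/mol, inside the margin.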